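`[CH:5]#[CH:4].C[B:8](Br)[Br:3]`

On the boron atom B8 of `C[B:8](Br)[Br:3]` sit a methyl group and two bromines, one of them Br3. The carbons C5 and C4 of `C#C` are joined by a triple bond, and each carries one hydrogen. The step as drawn is `[CH:5]#[CH:4].C[B:8](Br)[Br:3]>>C[B:8](Br)/[CH:5]=[CH:4]\[Br:3]`.

What changes between the two sides? As drawn, from left to right, this step is a haloboration of an alkyne, boron and the halogen adding to one side over four centres. As drawn, C5-B8 and C4-Br3 form, B8-Br3 breaks, and the triple bond C5-C4 becomes a double bond.

What should govern the height of the barrier? The forecaster reasoned that the two bromines would keep boron strongly electron-poor. It expected the methyl group to soften the Lewis acidity of boron and raise the barrier somewhat. The forecaster reasoned that unactivated acetylene would give the transition state no help from the carbon side. It judged that a four-centre addition would be geometrically well set up.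

What should the bond changes be worth? The forecaster judged the trade of bonds to be favourable. It expected a strong carbon-boron bond and a vinyl carbon-bromine bond to outweigh the lost boron-bromine bond and one pi component of the triple bond. It thought that the vinyl group would add a little stabilisation by donating into boron.

How high is the saddle point? Unless something else is named, an energy here is an electronic energy at ωB97M-V/def2-TZVP on geometries from B3LYP-D3(BJ)/def2-SVP in the gas phase, and a barrier is counted from the separated molecules. The calculation gives a barrier of 14.7 kcal/mol in electronic energy above the separated molecules at ωB97M-V/def2-TZVP//B3LYP-D3(BJ)/def2-SVP in the gas phase. The blind forecast of 17.0 kcal/mol for the barrier in electronic energy above the separated molecules at ωB97M-V/def2-TZVP//B3LYP-D3(BJ)/def2-SVP in the gas phase was 2.3 kcal/mol too high.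

What happens to that barrier as the kind of energy changes? Zero-point energy comes in with a barrier of 15.7 kcal/mol in electronic energy with zero-point energy above the separated molecules at ωB97M-V/def2-TZVP//B3LYP-D3(BJ)/def2-SVP in the gas phase. Enthalpy brings a barrier of 14.7 kcal/mol in enthalpy above the separated molecules at ωB97M-V/def2-TZVP//B3LYP-D3(BJ)/def2-SVP in the gas phase.

The free energy of activation is the free-energy gap between the saddle point and its starting state, the quantity that sets the rate of a step. Here the calculation has a barrier of 26.7 kcal/mol in free energy (harmonic, 1 atm) above the separated molecules at ωB97M-V/def2-TZVP//B3LYP-D3(BJ)/def2-SVP in the gas phase. The treatment of low modes gives a barrier of 26.4 kcal/mol in free energy (low modes after Grimme, 1 atm) above the separated molecules at ωB97M-V/def2-TZVP//B3LYP-D3(BJ)/def2-SVP in the gas phase. The standard state comes next, with a barrier of 24.8 kcal/mol in free energy (harmonic, 1 M) above the separated molecules at ωB97M-V/def2-TZVP//B3LYP-D3(BJ)/def2-SVP in the gas phase. The same standard state with the low-mode treatment has a barrier of 24.5 kcal/mol in free energy (low modes after Grimme, 1 M) above the separated molecules at ωB97M-V/def2-TZVP//B3LYP-D3(BJ)/def2-SVP in the gas phase.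

Where else can the count begin? The two partners also form a complex, and from there the saddle point stands at a barrier of 17.6 kcal/mol in electronic energy above the complex of the two partners at ωB97M-V/def2-TZVP//B3LYP-D3(BJ)/def2-SVP in the gas phase. The same complex serves as the zero for a barrier of 21.7 kcal/mol in free energy (harmonic, 1 atm) above the complex of the two partners at ωB97M-V/def2-TZVP//B3LYP-D3(BJ)/def2-SVP in the gas phase.

Where does the step lead? The two sides show a -20.8 kcal/mol reaction energy in electronic energy between the separate, relaxed molecules of the two sides at ωB97M-V/def2-TZVP//B3LYP-D3(BJ)/def2-SVP in the gas phase. The blind forecast of -22.0 kcal/mol for the reaction energy in electronic energy between the separate, relaxed molecules of the two sides at ωB97M-V/def2-TZVP//B3LYP-D3(BJ)/def2-SVP in the gas phase was 1.2 kcal/mol too low, which counts as a hit. The path has a -18.0 kcal/mol reaction energy in electronic energy between the minima at the two ends of the path at ωB97M-V/def2-TZVP//B3LYP-D3(BJ)/def2-SVP in the gas phase. The calculation also has a -22.3 kcal/mol reaction energy in electronic energy between the minima at the two ends of the path at B3LYP-D3(BJ)/def2-SVP in the gas phase.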